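Note to self: one starting skeleton, two ways out. Drawn with labels for the shift onto the substituted carbon, it is `CC(C)C[C:9]1=[CH:2][CH:4]=[CH:7][C@:8]1(C)[CH:1]=O>>CC(C)C[C@@:9]1([CH:1]=O)[CH:2]=[CH:4][CH:7]=[C:8]1C`. Drawn for the shift away from the group, with the same atoms and the same connections in the starting molecule, it is `CC(C)C[C:9]1=[CH:2][CH:4]=[CH:7][C@@:8]1(C)[CH:1]=O>>CC(C)C[C:9]1=[C:8](C)[C@H:7]([CH:1]=O)[CH:4]=[CH:2]1`. The two drawings of the starting molecule are mirror images, and either enantiomer can take either path.

Reading the start: a five-membered carbon ring with two double bonds. C8 is the one saturated ring carbon, and it carries a methyl group and the formyl group, whose carbon is C1. The ring double bonds are C9-C2 and C4-C7. One neighbour of C8 is C9, which carries the isobutyl group. Its other neighbour is C7, a ring carbon with one hydrogen.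

What the two paths share: C1-C8 breaks, and the formyl group moves to a ring neighbour while the methyl group stays put on C8. What differs is the landing site. On the shift onto the substituted carbon, C1-C9 forms, at the carbon that carries the isobutyl group. On the shift away from the group, C1-C7 forms, at the carbon with the hydrogen.

The double bonds have to move in each case, and differently. On the shift onto the substituted carbon, C9-C2 and C4-C7 drop to single bonds, while C8-C7 and C2-C4 rise to double bonds. On the shift away from the group, C2-C9 and C7-C4 drop to single bonds, while C8-C9 and C4-C2 rise to double bonds. The ring stays five-membered in both products.

Open questions. How far has each new bond come at its transition state? How high is each barrier? What, if anything, tells the two transition states apart? And where does each product lie relative to the start?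

Start with the new bonds. Bond orders are Wiberg bond orders in the IAO basis, at B3LYP-D3(BJ)/def2-SVP. Taking the two paths in turn, C1-C9 has made 47% of its change in bond order at the transition state of the shift onto the substituted carbon path, and C1-C7 has made 47% of its change in bond order at the transition state of the shift away from the group path.

Now the heights. Unless the sentence names something else, read every energy as electronic energy at ωB97M-V/def2-TZVP on geometries from B3LYP-D3(BJ)/def2-SVP in the gas phase and every barrier as measured from the reactant at its lowest located minimum. In the calculation, going from the shift away from the group path to the shift onto the substituted carbon path lowers the barrier in electronic energy above the reactant at its lowest located minimum at ωB97M-V/def2-TZVP//B3LYP-D3(BJ)/def2-SVP in the gas phase by 1.6 kcal/mol, from 15.1 kcal/mol to 13.5 kcal/mol. For the verdict on these two, the shift onto the substituted carbon path is favoured over the shift away from the group path, of the paths computed.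

What separates the two transition states? Check the place on the path: the transition state is central in both paths. Next, the bond shares at the two saddle points: the two paths are about the same in the mean share of their change in bond order that the two forming and breaking bonds have made, the share of its change in bond order that C1-C8 has made and the synchronicity, all at the transition state. On the path to C7, the breaking bond and the forming bond can also be held against each other: at the transition state of the shift away from the group path, C1-C8 and C1-C7 are about equally far along.

Then the products. The shift onto the substituted carbon leaves C9 saturated, carrying both the isobutyl group and the formyl group, with the methyl group on doubly bonded C8. The shift away from the group leaves C7 saturated, carrying a hydrogen and the formyl group, with the methyl and isobutyl groups on the two ends of C8-C9. How do these two compare in energy? For the computed pair, the reaction energy in electronic energy between the reactant and the product, each at its lowest located minimum at ωB97M-V/def2-TZVP//B3LYP-D3(BJ)/def2-SVP in the gas phase on the shift away from the group path, -1.1 kcal/mol, is lower than that on the shift onto the substituted carbon path, 0.0 kcal/mol.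

A second reading of the barriers, to set beside the gap: the barrier in electronic energy above the reactant at its lowest located minimum at B3LYP-D3(BJ)/def2-SVP in the gas phase on the shift onto the substituted carbon path, 12.8 kcal/mol, is lower than that on the shift away from the group path, 14.2 kcal/mol.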